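How far along its path does the saddle point of this step lie, and where does that place it among steps of its kind?

Let us begin with the groups that sit on the reacting atoms, and for that we need the reaction as drawn: `CC(=O)[C:2]#[N+:7][N-:8]C.N#C[C:3]#[CH:5]>>CC(=O)[c:2]1[n:7][n:8](C)[c:3](C#N)[cH:5]1`. The step drawn here, read from left to right, is a 1,3-dipolar cycloaddition of a nitrile imine to an alkyne.

Take the nitrile imine, `C[N-:8][N+:7]#[C:2]C(C)=O`, atom by atom. C2 carries an acetyl group, whose carbonyl carbon is bonded straight to it. C2 is joined by a triple bond to N7, which bears a formal positive charge. N7 is joined by a single bond to N8, which bears a formal negative charge and a methyl group. This gives a chain of three reacting atoms, C2, N7 and N8, with a substituent at each end and none on the middle atom, N7.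

The alkyne, `[CH:5]#[C:3]C#N`, is a short molecule. Its triple bond runs between C3 and C5. C3 carries a cyano group, and C5 carries a hydrogen atom. One end of the alkyne therefore bears a substituent, and the other is a bare terminal carbon with its hydrogen.

Now the step itself. Two bonds form between the partners, C2-C5 and N8-C3. The acetyl-bearing C2 joins the hydrogen-bearing C5, and the methyl-bearing N8 joins the cyano-bearing C3. The bonds C2-N7 and C5-C3 are drawn triple on the left and stand as ring bonds in the product, `CC(=O)c1cc(C#N)n(C)n1`.

In that product, C2, N7, N8, C3 and C5 are closed into one ring, and the formal charges on N7 and N8 are gone. Read around the ring, the atoms run C2, N7, N8, C3, C5, and back to C2. Each group stays where it was: the acetyl group on C2, the methyl group on N8, the cyano group on C3 and the hydrogen on C5. The methyl and cyano groups stand on neighbouring ring atoms, and C5 lies between C2 and C3. At the saddle point the reacting atoms form a ring of five atoms.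

How far a bond has come means the share that it has made of its change in Wiberg bond order between the path's two ends; energies are electronic, at B3LYP-D3(BJ)/def2-SVP, in the gas phase, counted from the complex of the two partners. 6.9 kcal/mol up to the saddle point, -105.2 kcal/mol from end to end of the path. The saddle point has C2-C5 at 2.25 Å (bond order 0.22) and N8-C3 at 2.63 Å (bond order 0.10).

At the saddle point the two forming bonds have come 12% of their way on the mean; its class, 149 steps computed alike, has a median of 15%, with eight of ten from 13% to 17%: this step lies at the lower edge of that span. Halved at the median of their reaction energies, -107.9 kcal/mol, these steps show a median of 14% at the saddle points of the more downhill half and of 16% in the other half: in this class the two halves do not part clearly; this step is of the less downhill half. Beside two other classes computed alike, from the most downhill on, each with its median reaction energy and the median of how far the bonds have come at its saddle points: this step's class, 149 steps: -107.9 kcal/mol, 15%; a rearrangement of an isocyanide to a nitrile, 195 steps: -19.3 kcal/mol, 61%; a loss of carbon monoxide from a pyrrole-2,3-dione to an imidoylketene, 49 steps: +39.7 kcal/mol, 75%. At the more reliable ωB97M-V/def2-TZVP the median reaction energy for the loss of carbon monoxide from a pyrrole-2,3-dione to an imidoylketene would be about +31 kcal/mol in place of +39.7 kcal/mol.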